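What sits on the reacting atoms? In the nitrile oxide `Br[C:6]#[N+:3][O-:4]` a bromine sits on C6, and C6 is triply bonded to N3, which bears a positive formal charge and carries O4 with a negative one. In the thioaldehyde `C[CH:9]=[S:2]` a methyl group and a hydrogen sit on C9, which is doubly bonded to S2. The product side is the neutral ring compound `C[C@@H:9]1[O:4][N:3]=[C:6](Br)[S:2]1`.

The step drawn here, read from left to right, is a 1,3-dipolar cycloaddition of a nitrile oxide to a thiocarbonyl group.

Which bonds are new? C6-S2 and O4-C9 form, and they close a ring of five atoms: C9, O4, N3, C6 and S2.

What becomes of the multiple bonds? S2-C9 drops to a single bond. C6-N3, triple in the nitrile oxide, is double in the product, and the formal charges on N3 and O4 are gone.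

What does C9 carry now? It holds four different neighbours, methyl, hydrogen, O4 and S2, and is drawn as a stereocentre.

Only the level of the energy changes: the geometries are those of B3LYP-D3(BJ)/def2-SVP; the comparison is of electronic energies in the gas phase; a reaction energy is the difference between the separate, relaxed molecules of the two sides.

At B3LYP-D3(BJ)/def2-SVP this step's reaction energy is -47.1 kcal/mol; at B3LYP-D3(BJ)/def2-TZVP it is -46.5 kcal/mol; the shift is +0.6 kcal/mol.

Over 71 counted steps of this class, the median shift is +2.3 kcal/mol and eight of ten fall between +1.0 kcal/mol and +3.2 kcal/mol; this step, one of those counted, lies under that span.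

Given a further step of the class, its reaction energy at B3LYP-D3(BJ)/def2-SVP plus 2.3 kcal/mol stands for the one at B3LYP-D3(BJ)/def2-TZVP, with a margin of 1.3 kcal/mol, as far as that span reaches from the median; such a margin covers the move from one level to the other and says nothing of the error left at the second.

For this step the rule yields -47.1 kcal/mol plus 2.3 kcal/mol, that is -44.8 kcal/mol; the calculation at B3LYP-D3(BJ)/def2-TZVP has -46.5 kcal/mol, 1.7 kcal/mol away, outside the margin. B3LYP-D3(BJ)/def2-TZVP puts this step's reaction energy too high: on the same geometries ωB97M-V/def2-TZVP gives -55.2 kcal/mol.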